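Bonds to account for in `O=[C:6]=[CH2:9].CC(C)(C(F)(F)F)[C:2]#[CH:8]>>CC(C)(C(F)(F)F)[C:2]1=[CH:8][C:6](=O)[CH2:9]1`: C9-C2 and C6-C8 are the two that form, C9-C6 drops to a single bond, C8-C2 drops to a double bond, and nothing is marked as breaking outright. The step drawn here, read from left to right, is a [2+2] cycloaddition of a ketene with an alkyne to a cyclobutenone.

Now the atoms, one partner at a time. The ketene is `O=[C:6]=[CH2:9]`. C6 is its central carbon: it holds the oxygen by one double bond and C9 by another, and it carries no hydrogen. C9 is the methylene end, with its two hydrogens and nothing else. The alkyne is `CC(C)(C(F)(F)F)[C:2]#[CH:8]`. C8 is its terminal carbon and carries one hydrogen. C2 is the inner alkyne carbon and carries no hydrogen; its substituent is a quaternary carbon bearing two methyl groups and a trifluoromethyl group. Note for later: C2 has no fluorine directly on it, and the quaternary carbon lies between C2 and the trifluoromethyl carbon. Neither drawn reactant has a formal charge.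

Reading the new bonds by their ends: C6-C8 joins the ketene's central carbon to the alkyne's hydrogen-bearing end, and C9-C2 joins the methylene end to the substituted alkyne carbon.

The product is `CC(C)(C(F)(F)F)[C:2]1=[CH:8][C:6](=O)[CH2:9]1`. Its ring has four carbons, and one of them is a ketone carbon. Going round by label: C2 to C8 by the double bond, then C8 to C6, C6 to C9, and C9 back to C2. The ketene brings C9-C6 to this ring, the alkyne brings C8-C2, and the two forming bonds close it. C6 keeps its oxygen by a double bond as drawn, now as the ketone of the ring. C9 is still a methylene, now lying between C6 and C2. C8 still has its hydrogen and is bonded to the ketone carbon. C2 holds the double bond to C8, the new bond to C9 and the quaternary carbon, whose groups stay untouched. No hydrogen moves between atoms, and every atom of both reactants ends up in the product.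

How far a bond has come means the share that it has made of its change in Wiberg bond order between the path's two ends; energies are electronic, at B3LYP-D3(BJ)/def2-SVP, in the gas phase, counted from the complex of the two partners. 27.7 kcal/mol is the barrier, -38.4 kcal/mol the reaction energy. The saddle point has C9-C2 at 2.58 Å (bond order 0.27) and C6-C8 at 1.66 Å (bond order 0.67). On the mean the two forming bonds have come 46% of their way at the saddle point; the 39 steps of its class computed alike show a median of 42%, eight of ten between 29% and 46%: this step lies at the upper edge of that span, within a point of its end. These steps split at their median reaction energy, -40.0 kcal/mol: the more downhill half has its saddle points at a median of 36%, the other half at 45%: in this class the bonds have come less far at the saddle points of the more downhill steps; this step is of the less downhill half. Three classes computed alike, in the order of their median reaction energies, each with that median and with the median of how far the bonds have come at its saddle points: this step's class, 39 steps: -40.0 kcal/mol, 42%; a Wolff rearrangement, 103 steps: -23.2 kcal/mol, 40%; an uncatalysed transfer of two hydrogens from an alcohol to an imine, 76 steps: +3.8 kcal/mol, 52%. Of every 100 steps of this step's class 0 have the bond in C9-C2's place further along at the saddle point, 97 the one in C6-C8's place, and in 3 the two are level or no call can be made; in this step C6-C8 is the further along. A next step of this step's class has 13 points to allow for around the class's median: eight of ten or more of its steps keep within that; less far the more downhill that next step is. At the more reliable ωB97M-V/def2-TZVP the median reaction energy for the Wolff rearrangement would be about -33 kcal/mol in place of -23.2 kcal/mol.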